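Which bonds have to be broken and which made, between which labelled atoms, when `C[C@:10]12[CH:5]=[CH:2][C@H:3]([O:6][C:11]1=O)[C:9](CO)=[CH:7]2>>C[c:10]1[cH:5][cH:2][cH:3][c:9](CO)[cH:7]1.O=[C:11]=[O:6]` is read from left to right?

The step drawn here, read from left to right, is a retro-Diels-Alder loss of carbon dioxide from the bicyclic adduct of a 2-pyrone and an alkyne.

C10-C11 and C3-O6 break, and no pair of atoms that is unbonded on the left is joined by a new bond on the right. The left side is one molecule, a bicyclic lactone. Its bridgeheads C10 and C3 are linked by three bridges of two atoms each: the alkene carbons C5 and C2, the alkene carbons C7 and C9, and the lactone unit of C11 and O6. C10 carries a methyl group and C3 a hydrogen, while C11 carries the carbonyl oxygen and C9 a hydroxymethyl group. The right side is two molecules. The lactone bridge, cut from both bridgeheads, is `O=[C:11]=[O:6]`, carbon dioxide, and in it O6-C11 rises to a double bond. The six carbons left behind make up `C[c:10]1[cH:5][cH:2][cH:3][c:9](CO)[cH:7]1`, a benzene ring with the methyl group on C10, the hydroxymethyl group on C9 and C7 between them. C10-C5, C10-C7, C2-C3 and C3-C9, drawn single on the left, gain double-bond character. C5-C2 and C7-C9, drawn double on the left, become bonds of the benzene ring.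

Throughout this class one molecule becomes two; both reaction energies are differences between the separate, relaxed molecules of the two sides, product side less reactant side; energies, geometries and harmonic frequencies alike come from B3LYP-D3(BJ)/def2-SVP, gas phase; 298.15 K, every species an ideal gas at 1 atm. The electronic reaction energy of this step, -46.0 kcal/mol, becomes -60.6 kcal/mol in free energy: the correction amounts to -14.6 kcal/mol. By itself the entropy term is -13.6 kcal/mol: each of the two products has translation and rotation of its own, where the one reactant had a single share; zero-point energy and thermal enthalpy make up the other -1.0 kcal/mol of the correction. For the 8,144 computed steps of whatever class in which one molecule becomes two, the largest with 24 non-hydrogen atoms, -15.1 kcal/mol is the median correction, and from -17.1 kcal/mol to -13.3 kcal/mol lie four in five; a step of an unknown class can go by this: take 15.1 kcal/mol off its electronic reaction energy, give or take 2.0 kcal/mol. That margin comes from the steps counted, most of which lose a small molecule, and does not hold for every class: many steps that split a molecule take off about 18 kcal/mol. Narrowed to this class (367 counted steps) the median correction is -13.5 kcal/mol and four in five fall between -14.4 kcal/mol and -12.9 kcal/mol; this step lies under that range. The reaction energy in free energy of a further step of this class is estimated by its electronic reaction energy less 13.5 kcal/mol, the margin being 0.9 kcal/mol (how far that range reaches from its median); the margins told here describe the correction's spread, not the reaction energy's accuracy. Here the rule by the count of molecules yields -61.1 kcal/mol and the calculation -60.6 kcal/mol: a gap of 0.5 kcal/mol, inside that rule's margin of 2.0 kcal/mol. The class's rule yields -46.0 kcal/mol less 13.5 kcal/mol, that is -59.5 kcal/mol, and leaves 1.1 kcal/mol to the computed -60.6 kcal/mol: outside the class's margin of 0.9 kcal/mol; the nearer estimate is the coarser one.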